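`Cl[C:7]#[N+:3][N-:2]c1ccccc1.c1cc(C[C:1]#[CH:6])co1>>Cl[c:7]1[n:3][n:2](-c2ccccc2)[cH:6][c:1]1Cc1ccoc1`

`c1ccc([N-:2][N+:3]#[CH:7])cc1.c1cc(C[C:1]#[CH:6])co1>>c1ccc(-[n:2]2[n:3][cH:7][c:1](Cc3ccoc3)[cH:6]2)cc1`

The pair shown is made of two reactions of a single class: from left to right as drawn, a 1,3-dipolar cycloaddition of a nitrile imine to an alkyne each time.

Common to the chloro member and the hydrogen member is the alkyne on the left-hand side, with a terminal triple bond between C1 and C6 and with C1 joined through a methylene carbon to a furan ring. Common too is the chain C7, N3, N2 of the second molecule on that side, with a triple bond between C7 and N3, a single bond between N3 and N2, a positive formal charge on N3, a negative one on N2, and a phenyl group on N2. The right-hand side of each reaction is one molecule: a five-membered ring of N2, N3, C7, C1 and C6 that carries the phenyl group on N2, the furan-bearing methylene on C1 and a hydrogen atom on C6. Two bonds are new on that side: C7-C1 forms, and N2-C6 forms. The two formal charges are gone, as are both triple bonds: C7 stays bonded to N3 and C1 stays bonded to C6, each pair now as a bond of the ring. One group separates the members. The chloro member has a chlorine atom on C7, and the hydrogen member has a hydrogen atom there. On the left-hand side this group stands on C7, at the carbon end of the triple bond to N3. On the right-hand side it stands on the same atom, now the ring carbon between N3 and C1, directly on one of the atoms whose bonds change.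

The structures of reactants and products were optimised once, at B3LYP-D3(BJ)/def2-SVP, and both levels use them; one definition serves both members: right-hand side less left-hand side, taken between the separate, relaxed molecules of the two sides; only the level changes; the reaction energies stay electronic and in the gas phase; lower means further towards the negative; at 1.0 kcal/mol or less apart, two reaction energies are too close to call.

The chloro member has a reaction energy of -114.4 kcal/mol at B3LYP-D3(BJ)/def2-SVP, the hydrogen member one of -107.8 kcal/mol: a difference of 6.6 kcal/mol, and the chloro member lies lower.

Taken at B3LYP-D3(BJ)/def2-TZVP, the reaction energy is -105.6 kcal/mol in the chloro member's case and -100.0 kcal/mol in the hydrogen member's: the chloro member is lower in reaction energy by 5.6 kcal/mol.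

Subtracting the chloro member's reaction energy from the hydrogen member's gives the energy of a formal exchange: the hydrogen member's reaction forwards, the chloro member's backwards.

From B3LYP-D3(BJ)/def2-SVP to B3LYP-D3(BJ)/def2-TZVP, +8.8 kcal/mol is the shift of the chloro member's reaction energy and +7.8 kcal/mol that of the hydrogen member's; the difference between the two changes by 1.0 kcal/mol, from +6.6 kcal/mol to +5.6 kcal/mol.

For 114 pairs from 136 reactions of the class, signs aside, the median is 8.6 kcal/mol for a reaction energy's shift and 0.5 kcal/mol for a difference's change, and 0.9 kcal/mol bounds the change in eight pairs out of ten; of 87 pairs with a lower member at B3LYP-D3(BJ)/def2-SVP, that member is still the lower at B3LYP-D3(BJ)/def2-TZVP in 85, the other one in none, and the call is too close in 2; that count includes this pair.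

For one more pair from the class, no correction is applied: the difference at B3LYP-D3(BJ)/def2-SVP is taken over at B3LYP-D3(BJ)/def2-TZVP, and eight times out of ten that misses by 0.9 kcal/mol or less; the ranking is kept in 85 of 87 ranked pairs; one reaction energy alone shifts by 8.6 kcal/mol in the median, at least double the 0.5 kcal/mol of a difference; the 0.9 kcal/mol reflects how the differences scatter, not how accurate either level is.

For this pair the rule is off by 1.0 kcal/mol, a miss outside the 0.9 kcal/mol that covers eight pairs in ten; the chloro member stays the lower member, at B3LYP-D3(BJ)/def2-SVP and at B3LYP-D3(BJ)/def2-TZVP.

How often such an estimate holds was counted on some computed cases of the class; for further cases it may hold less often.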